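The forecaster could see two drawn molecules, the list of bonds that change and the product. It could see no geometry of the saddle point, no energy and no charge.

What do the drawings show? To give the two molecules their names, partner A is `Br[c:4]1[cH:5][cH:6]o[cH:9]1`, which bears C4, C5, C6 and C9, and partner B is `CO/[CH:1]=[CH:2]/[N+](=O)[O-]`, which bears C1 and C2. Partner A is a five-membered ring with one oxygen atom, and the bromine atom stands on C4. In that ring C9 is bonded to C4 and to the oxygen atom, and C6 is bonded to C5 and to the oxygen atom. In partner B the methoxy group stands on C1 and the nitro group on C2. The product is `CO[C@@H:1]1[C@@H:2]([N+](=O)[O-])[C@H:9]2O[C@@H:6]1[CH:5]=[C:4]2Br`. C6-C1 forms and C9-C2 forms, so a new six-membered carbon ring closes, bridged by the oxygen atom. C5-C4 rises to a double bond. C1-C2 drops to a single bond. The reacting atoms make a ring of six at the transition state, and the arrangement treated is exo.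

Which of the new bonds did the forecaster picture as the tighter one? The forecaster reasoned that the nitro group pulls electrons from C2 while the methoxy group pushes electrons toward C1. It reasoned, mistakenly, that C2 would therefore be the end that the ring carbons of the bromine-bearing molecule attack; the electrophilic end of a nitroalkene is the carbon farther from the nitro group, here C1. On the forecaster's premise, C9-C2 was expected to be the more advanced bond at the saddle point, and C6-C1 was expected to trail and to be considerably longer. The transition state as a whole should, to the forecaster, be strongly asynchronous.

How high a climb, and where on the path? The forecaster thought that the five-membered ring would be a reluctant diene. It reasoned that the bromine atom would take away some of the ring's ability to donate. It assumed that the reaction would release next to no energy. The forecaster concluded that the barrier would be real yet easily passable, and that the saddle point should be central.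

Now the geometry, and C6-C1 is the bond to ask about. The optimised saddle point has C6-C1 at 2.00 Å at the transition state, with a single imaginary frequency of 566i cm-1. On this length, the blind forecast of 2.55 Å for C6-C1 at the transition state is 0.55 Å longer than the calculated value.

The other new bond joins the carbon next to the bromine-bearing one to the nitro-bearing carbon. In the same structure the calculation finds C9-C2 at 2.15 Å. The forecast of 2.10 Å for C9-C2 is 0.05 Å shorter than the calculated value and counts as a hit.

How do the two lengths stand to each other? Set side by side, C6-C1 at the transition state, 2.00 Å, is shorter than C9-C2, 2.15 Å.

How far have the bonds come? A word on the measures is needed: the charges are IAO charges and the bond orders are of Wiberg's kind, in the IAO basis, at B3LYP-D3(BJ)/def2-SVP. By these measures C6-C1 has covered 54% of the way to its product bond order at the transition state, and C9-C2 has covered 43% of the way to its product bond order. The blind forecast that C9-C2 would lead and C6-C1 would trail does not hold. For the pair, the two forming bonds have made 48% of their change in bond order on average. The bonds that only change their order are caught on the way as well, with a C5-C4 bond order of 1.56 and a C1-C2 bond order of 1.27. Regarding the place of the saddle point on the path, the blind forecast that the transition state would be central holds: the saddle point is central.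

Does charge move between the two molecules? In the computed structure partner A has given up 0.15 e of charge at the transition state, and partner B has taken up 0.15 e of charge at the transition state.

What does the climb consist of? The convention comes before any energy: unless something else is named, an energy here is an electronic energy at ωB97M-V/def2-TZVP on geometries from B3LYP-D3(BJ)/def2-SVP in the gas phase, and a barrier is counted from the separated molecules. At the level of the geometry, the 25.0 kcal/mol of electronic energy to distort partner A, the 19.7 kcal/mol of electronic energy to distort partner B and the electronic interaction energy of -23.2 kcal/mol between them add up to the barrier of 21.5 kcal/mol in electronic energy above the separated molecules at B3LYP-D3(BJ)/def2-SVP in the gas phase.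

What lies on the far side? The product side comes out with a reaction energy of -12.9 kcal/mol in electronic energy between the separate, relaxed molecules of the two sides at ωB97M-V/def2-TZVP//B3LYP-D3(BJ)/def2-SVP in the gas phase.

How high, then, is the climb itself? The calculation gives a barrier of 24.3 kcal/mol in electronic energy above the separated molecules at ωB97M-V/def2-TZVP//B3LYP-D3(BJ)/def2-SVP in the gas phase. Against that number, the blind forecast of 18.0 kcal/mol for the barrier in electronic energy above the separated molecules at ωB97M-V/def2-TZVP//B3LYP-D3(BJ)/def2-SVP in the gas phase lies 6.3 kcal/mol under the calculated value.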